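`c1(S(=O)(N2CC[CH:3]([N:7]3[CH2:5][CH2:1][CH2:2][C@H:6]([CH2:4]3)[CH3:8])CC2)=O)ccc(cc1)OC(F)F`

The part that moves is the six-membered ring around N7, whose atoms run C6-C4-N7-C5-C1-C2 and close back on C6. Here is the whole molecule: `c1(S(=O)(N2CC[CH:3]([N:7]3[CH2:5][CH2:1][CH2:2][C@H:6]([CH2:4]3)[CH3:8])CC2)=O)ccc(cc1)OC(F)F`. C8 is a methyl group on C6, and N7 carries C3 of a second six-membered ring, whose nitrogen holds a sulfonyl group and, beyond it, a benzene ring with a difluoromethoxy ether. What event are you watching? The step is a piperidine ring moving out of its chair. Which chair is it? The chair is the one in which C8 on C6 is axial and C3 on N7 is equatorial. The path starts from this chair, which need not be the lower one. Energies and coordinates were taken from OrbMol v2, a neural network potential.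

The forecaster began from the parent ring, weighed the cost of reaching the half-chair-like transition region and of settling in a twist-boat, and set the sulfonyl group and the fluorinated aryl ether aside as distant spectators. The forecaster then noted that this start was not the best chair: axial C8 met an axial hydrogen across the ring, though less severely than in an all-carbon ring, because N7 carried a lone pair where a hydrogen would otherwise sit. Leaving the chair let C8 swing toward a pseudo-equatorial position, and the forecaster reasoned that this relief should take a little off both the barrier and the end point. Against this, the large group on N7 favoured its equatorial site, and twisting brought C3 into an isoclinal orientation where its ring hydrogens met those on C4 and C5, handing back a fraction of the gain. N7 could also adjust its pyramid, which softened the torsional cost. The forecaster therefore settled on a barrier just under the parent value and a twist-boat somewhat above the start.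

What did the calculation find? A chair stands at the start and a boat-like form at the end. The total pucker of the ring is 0.58 Å in the chair, 0.58 Å at the transition state and 0.76 Å in the boat-like form. In the chair the sum of the three bond angles at N7 is about 330°, at the saddle point 341°, in the boat-like form about 335°. Barriers count from the first minimum, in gas-phase electronic energy, if nothing else is said. How steep is the climb? The path carries a barrier of 11.8 kcal/mol in electronic energy. The barrier belongs to a single starting conformer. On the barrier in electronic energy the forecaster gave 9.8 kcal/mol, which is 2.0 kcal/mol too low. You can also read 11.6 kcal/mol as the free energy of activation at 298 K (low modes treated after Grimme). The potential was trained to match ωB97M-V with def2-TZVPD. And the end point? Counted from the start, the final form is 6.9 kcal/mol higher in electronic energy. The free energy of the step at 298 K comes to 6.9 kcal/mol. The guess for end minus start in electronic energy, 4.6 kcal/mol, was 2.3 kcal/mol too low. From there the ring faces a barrier of 4.9 kcal/mol in electronic energy for the way back. The opposite chair lies beyond this step and was not computed.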